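Which bonds are made and which are broken in `C[C:4]1=[CH:9][S:6][C@H:2]1C1CC1>>C/[C:4]([CH:9]=[S:6])=[CH:2]\C1CC1`? One ring bond breaks, S6-C2, and no bond forms between atoms that were apart. The other three ring bonds stay in place but change their kind as drawn: S6-C9 rises to a double bond, C4-C2 rises to a double bond, and C9-C4 drops to a single bond. The reactant is a four-membered ring with one sulfur atom in it. In the product that ring is gone, and a chain runs from S6 through C9 and C4 to C2, with a double bond at each end.

What sits on the reacting atoms? C4 carries a methyl group, C2 carries a cyclopropyl ring and one hydrogen, C9 carries one hydrogen, and S6 carries nothing.

As drawn, from left to right, this step is a four-electron ring opening of a 2H-thiete.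

The drawing leaves the questions open. How stretched is the breaking bond at the saddle point? The calculation starts from an S6-C2 distance of 1.89 Å at the reactant end of the path and arrives at an S6-C2 distance of 2.48 Å at the transition state.

A distance alone leaves open how much bonding remains there, and what the other ring bonds are doing meanwhile. The charges are IAO charges and the bond orders are of Wiberg's kind, in the IAO basis, at B3LYP-D3(BJ)/def2-SVP. The breaking bond stands at an S6-C2 bond order of 0.54 at the transition state, and S6-C2 has made 50% of its change in bond order.

Do the three bonds that change their kind move in the same motion, or do they wait for the ring to open? Here the structure shows an S6-C9 bond order of 1.34, a C4-C2 bond order of 1.22 and a C9-C4 bond order of 1.58.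

Where does this point lie between reactant and product? The transition state is central. Does the path pause anywhere on the way? The path has a single stage.

Does charge move between the two atoms of the breaking bond as they part? For the sulfur the calculation has S6 with a charge of 0.07 e at the reactant end of the path and S6 with a charge of -0.12 e at the transition state. At the other end of the bond stand C2 with a charge of -0.13 e at the reactant end of the path and C2 with a charge of -0.02 e at the transition state.

Now the energy, and first what the numbers mean: unless the sentence names something else, read every energy as free energy (harmonic, 1 atm) at M06-2X/def2-TZVP on geometries from B3LYP-D3(BJ)/def2-SVP in the gas phase and every barrier as measured from the reactant at its lowest located minimum. How high is the climb, and how much does the answer depend on the functional and basis set? In the calculation, on the geometries optimised at B3LYP-D3(BJ)/def2-SVP, the saddle point's and those of the minima on both sides, the barrier in free energy (harmonic, 1 atm) above the reactant at its lowest located minimum in the gas phase comes to 18.3 kcal/mol at B3LYP-D3(BJ)/def2-SVP, 23.1 kcal/mol at M06-2X/6-31G(d), 22.2 kcal/mol at PBE0-D3(BJ)/def2-SVP, 22.2 kcal/mol at PBE0-D3(BJ)/def2-TZVP and 23.8 kcal/mol at M06-2X/def2-TZVP.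

Does a surrounding medium alter that height, and by how much? Going from the gas phase to the SMD (solvation model based on density) continuum model of acetonitrile at B3LYP-D3(BJ)/def2-SVP, in electronic energy, lowers the barrier, counted from the reactant at its lowest located minimum, by 2.7 kcal/mol. Going from the gas phase to the SMD (solvation model based on density) continuum model of toluene at B3LYP-D3(BJ)/def2-SVP, in electronic energy, lowers the barrier, counted from the reactant at its lowest located minimum, by 1.5 kcal/mol.

And where does the step end, once the chain is open? The calculation closes the step with a -7.4 kcal/mol reaction energy in free energy (harmonic, 1 atm) between the reactant and the product, each at its lowest located minimum at M06-2X/def2-TZVP//B3LYP-D3(BJ)/def2-SVP in the gas phase.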